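Structures first. The step as drawn is `O=[C:5]=[C:8](F)F.CN(C)C(=O)[C:4]#[CH:9]>>CN(C)C(=O)[C:4]1=[CH:9][C:8](F)(F)[C:5]1=O`. I read the left partner atom by atom. The ketene carbon C5 carries the oxygen through a double bond. A second double bond joins C5 to C8. Beside C5, C8 carries two fluorine atoms. So the fluorines sit on one reacting carbon and the oxygen sits on the other. Now the right partner. C4 and C9 are joined by a triple bond. C9 carries one hydrogen. C4 carries the carbonyl carbon of the dimethylamide group, so that group stands right next to a reacting atom. Its nitrogen holds two methyl groups.

Next I read the right side of the arrow. There, C8 is bonded to C9, and C5 is bonded to C4. So C8-C9 forms and C5-C4 forms. That makes two new bonds. C8-C5 drops to a single bond. C4-C9 is drawn triple on the left and double on the right. The carbon-oxygen bond at C5 stays drawn double. The fluorines stay on C8, the hydrogen stays on C9, and the dimethylamide group stays on C4. The drawn product holds one four-membered ring.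

As drawn, from left to right, this step is a [2+2] cycloaddition of a ketene with an alkyne to a cyclobutenone.

That settles the drawing. Two things are open, and I take them one at a time. I fix my terms now. The level is B3LYP-D3(BJ)/def2-SVP in the gas phase, the energies are given in electronic energy and a barrier is counted from the complex of the two partners, unless something else is named. By bond order is meant the Wiberg bond order in the IAO basis, by charge the IAO charge.

Where does the transition state lie? The transition state lies at 16% of the stretch of the path in which the bonds change. How high is it? The calculation gives a 10.5 kcal/mol barrier above the complex of the two partners, in electronic energy at B3LYP-D3(BJ)/def2-SVP in the gas phase. The second figure for that climb is a 13.8 kcal/mol barrier above the complex of the two partners, in electronic energy at ωB97M-V/def2-TZVP//B3LYP-D3(BJ)/def2-SVP in the gas phase. Judged by how far the bond changes have come at the transition state, 23% on average (under 40% early, over 60% late), the transition state is early; the per cent of the stretch says where it lies on the way, which is another measure.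

Do C8-C9 and C5-C4 change together, or one after the other? Along the path C8-C9 lags behind C5-C4. The path runs in two stages through a single transition state, with no minimum between them.

Where along the stretch is C5-C4 half changed? C5-C4 is half changed at 21% of the stretch of the path in which the bonds change. I look at C5-C4 and C8-C9 again at the next stop: at 25% of the stretch of the path in which the bonds change, the electronic energy at B3LYP-D3(BJ)/def2-SVP in the gas phase is 8.6 kcal/mol above the complex of the two partners, with C8-C9 at 2.67 Å (bond order 0.22), C5-C4 at 1.67 Å (0.63). And where is C8-C9 half changed? C8-C9 is half changed at 60% of the stretch of the path in which the bonds change. I stay with C8-C9 and C5-C4 for one more stop: at 99% of the stretch of the path in which the bonds change, the electronic energy at B3LYP-D3(BJ)/def2-SVP in the gas phase is 34.6 kcal/mol below the complex of the two partners, with C8-C9 at 1.58 Å (bond order 0.93), C5-C4 at 1.50 Å (0.95). From the point at 99% of that stretch the energy has 33.2 kcal/mol yet to fall to the minimum at the product end of the path. The step shows a reaction energy that comes to -67.8 kcal/mol between the minima at the two ends of the path, in electronic energy at B3LYP-D3(BJ)/def2-SVP in the gas phase.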